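The forecaster thought at once of a short chain tying two unsaturated ends of one molecule together, and it pictured those ends held close to each other. The step as drawn is `CO/[C:4]([CH:6]=[CH2:9])=[CH:1]\CCC/[CH:2]=[CH:7]/Cl>>CO[C:4]1=[CH:6][CH2:9][C@H:7](Cl)[C@H:2]2CCC[C@H:1]12`. The step drawn here, read from left to right, is an intramolecular Diels-Alder reaction.

Four carbons in a row, C9, C6, C4 and C1, carry two double bonds, C9-C6 and C4-C1, and a methoxy group stands on C4. A third double bond, C7-C2, carries a chlorine atom on C7. Three methylene groups link C1 to C2. Two bonds form, C9-C7 and C1-C2. C6-C4 rises to a double bond, while C9-C6, C4-C1 and C7-C2 each drops to a single bond. The methoxy group therefore stays on a doubly bonded carbon, and C1, C2 and C7 each end as ring carbons bearing one hydrogen. The product has a six-membered ring fused to a five-membered ring.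

The forecaster reasoned that the methoxy group on C4 would raise the electron density of the four-carbon unit and concentrate it at C1. It judged the chlorine on C7 to be a weak activator of C7-C2, and it expected the electronic push to be weak as well. The forecaster reasoned that three things would weigh on the barrier: the weak activation by chlorine, the single substituent on the four-carbon unit and the trans ring fusion. The forecaster argued that the short chain would hold C1 and C2 close, while C9 and C7 would lie at the far end of the new ring. It expected C1-C2 to be the shorter forming bond at the transition state and C9-C7 to be clearly longer. The forecaster reasoned that one forming bond would be roughly midway and that the other would have scarcely begun; it concluded that the transition state would be central overall.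

Energies come next. Energies are given in electronic energy with zero-point energy at ωB97X-D/def2-TZVP//B3LYP-D3(BJ)/def2-SVP in the gas phase and a barrier is counted from the minimum at the reactant end of the path, unless something else is named. For the overall change, the calculation arrives at a reaction energy that comes to -37.3 kcal/mol between the minima at the two ends of the path, in electronic energy with zero-point energy at ωB97X-D/def2-TZVP//B3LYP-D3(BJ)/def2-SVP in the gas phase. Reaching the transition state requires a barrier that comes to 31.1 kcal/mol above the minimum at the reactant end of the path, in electronic energy with zero-point energy at ωB97X-D/def2-TZVP//B3LYP-D3(BJ)/def2-SVP in the gas phase. The blind forecast of 27.0 kcal/mol for the barrier in electronic energy with zero-point energy above the minimum at the reactant end of the path at ωB97X-D/def2-TZVP//B3LYP-D3(BJ)/def2-SVP in the gas phase turned out 4.1 kcal/mol too low.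

The geometry of the saddle point is the following question. Its shape is trans: the two rings meet at a reacting carbon-carbon bond, and the two atoms on its carbons that lie in neither ring are on opposite sides of that bond. The optimised structure has C9-C7 measuring 2.33 Å at the transition state. The forecast of 2.50 Å for C9-C7 turned out 0.17 Å too long. The other forming bond shows C1-C2 measuring 2.20 Å. The forecast of 2.12 Å for C1-C2 turned out 0.08 Å too short, which counts as a hit. Then come C9-C7 measuring 1.53 Å at the product end of the path and C1-C2 measuring 1.53 Å.

How far has the bonding come at the saddle point? The bond orders are of Wiberg's kind, in the IAO basis and the charges are IAO charges, at B3LYP-D3(BJ)/def2-SVP. The bond order of C9-C7 at the transition state, 0.32, and that of C1-C2, 0.35, are about the same. Along the chain from C9 to C1 the saddle point carries a bond order of 1.55 for C9-C6 at the transition state, a bond order of 1.29 for C6-C4 and a bond order of 1.41 for C4-C1. The remaining bond carries a bond order of 1.51 for C7-C2. C9-C7 has covered 32% of the way to its product bond order, and C1-C2 has covered 36% of the way to its product bond order. The two bonds are thus more evenly advanced than the forecaster guessed when it pictured one roughly midway and the other scarcely begun. The two forming bonds have made 34% of their change in bond order on average, with a synchronicity of 0.94 at the transition state. Along the path the bonds change in one stage. The blind forecast that the transition state would be central does not hold: the saddle point is early.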